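In `NC(=O)[CH:9]=[CH2:2].O=[N+]([O-])c1ccc([C:1](=[O:10])[O:7][OH:4])cc1>>NC(=O)[C@@H:9]1[CH2:2][O:4]1.O=[N+]([O-])c1ccc([C:1]([OH:10])=[O:7])cc1`, the bonds to be made are C2-O4, C9-O4 and H4-O10, and the bonds to be broken are O4-H4 and O4-O7. As drawn, from left to right, this step is an epoxidation of an alkene by a peracid (the Prilezhaev reaction). The left side holds two molecules. The alkene is acrylamide, `[CH2:2]=[CH:9]C(N)=O`: its double bond joins C2, a methylene end with two hydrogens, to C9, which carries one hydrogen and the carbonyl carbon of the amide group. The peracid is para-nitroperbenzoic acid, `[O:10]=[C:1]([O:7][OH:4])c1ccc([N+](=O)[O-])cc1`. Its carbonyl carbon C1 stands on a benzene ring, with the nitro group para to it, and is double-bonded to O10 and single-bonded to O7. O7 is bonded to O4, and O4 carries H4. The right side also holds two molecules. The first product, `NC(=O)[C@@H:9]1[CH2:2][O:4]1`, is the epoxide of acrylamide, with a three-membered ring of two carbons and one oxygen. O4 leaves O7 and passes to the alkene, where it is bonded to both C2 and C9, and C2-C9 drops to a single bond. C9 is a stereocentre in this product, drawn with one configuration. The second product, `[O:7]=[C:1]([OH:10])c1ccc([N+](=O)[O-])cc1`, is para-nitrobenzoic acid. H4 leaves O4 and passes to O10. C1-O10 drops to a single bond, and O7-C1 rises to a double bond. In the carboxylic acid group, O7 is the carbonyl oxygen and O10 is the hydroxyl oxygen that bears the former H4. The comparison is of electronic energies in the gas phase; each reaction energy is taken between the separate, relaxed molecules of the two sides; both levels are run on one set of geometries, from B3LYP-D3(BJ)/def2-SVP. From B3LYP-D3(BJ)/def2-SVP to ωB97M-V/def2-TZVP this step's reaction energy goes from -49.7 kcal/mol to -51.5 kcal/mol; that is a shift of -1.8 kcal/mol. In this class, with 503 steps counted, the shift has its median at -2.0 kcal/mol; -2.8 kcal/mol to -1.4 kcal/mol holds eight of ten; this step, one of those counted, lies inside that span. For a further step in this class, its reaction energy at B3LYP-D3(BJ)/def2-SVP less 2.0 kcal/mol stands for the one at ωB97M-V/def2-TZVP, give or take 0.8 kcal/mol (how far the span above reaches from its median); that margin is on the change of level alone. Worked on this step, -49.7 kcal/mol less 2.0 kcal/mol makes -51.7 kcal/mol; the value computed at ωB97M-V/def2-TZVP is -51.5 kcal/mol; 0.2 kcal/mol apart, inside the margin.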